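Start with the bonds to be made and broken in `COC(=O)[C:6]#[N+:4][N-:3]C.C=[C:5]=[CH2:1]>>C=[C:5]1[C:6](C(=O)OC)=[N:4][N:3](C)[CH2:1]1`: which are they?

As drawn, from left to right, this step is a 1,3-dipolar cycloaddition of a nitrile imine to an alkene.

You have two bonds to make: C6-C5 is new, and N3-C1 is new. Which bonds are gone? As drawn, none breaks outright. C6-N4 is drawn triple on the left and double on the right, and C5-C1 drops to a single bond.

Now the molecules. On the left you have two. One is an open chain: C6, N4 and N3 stand in a row, C6 bears a methyl ester group and N3 bears a methyl group. N4 carries the formal plus charge and N3 the formal minus charge. The other is allene, three carbons in a row joined by two double bonds: C5 is the middle carbon, and C1 is one of the two methylene ends.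

What stands on the right? You have one neutral molecule, a five-membered ring of C5, C6, N4, N3 and C1. C6 bears the ester group and N3 the methyl group. C1 is a methylene in the ring, and C5 carries the other methylene end outside the ring, joined to it by a double bond.

Reaction energies are differences between the separate, relaxed molecules of the two sides; the two levels differ in how the energy is computed, not in the structures: the geometries are those of B3LYP-D3(BJ)/def2-SVP; electronic energies in the gas phase are used throughout.

The reaction energy of this step is -82.4 kcal/mol at B3LYP-D3(BJ)/def2-SVP, -83.2 kcal/mol at ωB97M-V/def2-TZVP; that is a shift of -0.8 kcal/mol.

In this class, with 323 steps counted, the same change of level shifts the reaction energy by -5.1 kcal/mol in the median, by -6.4 kcal/mol to -2.9 kcal/mol in eight of ten; this step is among those counted and lies over that span.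

As to a further step of the class, the class's rule gives that step's reaction energy at ωB97M-V/def2-TZVP as the one at B3LYP-D3(BJ)/def2-SVP less 5.1 kcal/mol, usually to within 2.2 kcal/mol, as far as that span reaches from the median; that margin is on the change of level alone.

On this step: -82.4 kcal/mol less 5.1 kcal/mol gives -87.5 kcal/mol, against -83.2 kcal/mol at ωB97M-V/def2-TZVP; the two values lie 4.3 kcal/mol apart, outside the margin.

How often such an estimate holds was counted on some computed cases of the class; for further cases it may hold less often.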